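We begin at the reactant end of the path, with two molecules on the whiteboard: `[CH2-]/[N+](C)=C\C` and `CC#Cc1ccco1`. Here is the step with its labels: `C/[N+:3]([CH2-:2])=[CH:5]/C.C[C:6]#[C:4]c1ccco1>>C[N:3]1[CH2:2][C:4](c2ccco2)=[C:6](C)[C@H:5]1C`. As drawn, from left to right, this step is a 1,3-dipolar cycloaddition of an azomethine ylide to an alkyne.

Let us read the ylide along its chain of atoms. C2 is a methylene end with a formal negative charge, and it is bonded to N3. N3 holds the formal positive charge and carries a methyl group. C5 is joined to N3 by a double bond as drawn, and it carries a hydrogen and a methyl group. Now the alkyne. C4 and C6 are joined by a triple bond. C4 carries the furan ring, and C6 carries a methyl group.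

On the product side, C5 is bonded to C6 and C2 is bonded to C4, so a ring of five atoms closes: N3, C2, C4, C6, C5. Two bonds form in this step, C5-C6 and C2-C4. C5-N3 drops to a single bond. C4 and C6 stay joined, now by a double bond as drawn, and the furan ring stays on C4. C5 ends up as a stereocentre in the ring, still with its methyl group and its hydrogen.

We need two conventions on the board. For the energies, here the level is B3LYP-D3(BJ)/def2-SVP in the gas phase, energies are told in electronic energy and a barrier is measured from the complex of the two partners, save where something else is named. For the bonds, bond orders are Wiberg bond orders in the IAO basis.

Our eyes go to C5 and C6, and to C2 and C4: at 2% of the stretch of the path in which the bonds change, the electronic energy at B3LYP-D3(BJ)/def2-SVP in the gas phase is 3.4 kcal/mol above the complex of the two partners, with C5-C6 at 2.82 Å (bond order 0.07), C2-C4 at 2.89 Å (0.06).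

Now we turn to the saddle point. Where does the transition state lie? The transition state is reached at 28% of the stretch of the path in which the bonds change. How far have the two forming bonds come at that point? The two forming bonds have made 18% of their change in bond order at the transition state, on average: by that measure (under 40% early, over 60% late) it is early; where it lies on the way, in per cent of the stretch, is another measure. How high is the transition state? The calculation gives a 5.1 kcal/mol barrier at B3LYP-D3(BJ)/def2-SVP in the gas phase, in electronic energy, above the complex of the two partners. Beside it stands a 6.2 kcal/mol barrier at ωB97M-V/def2-TZVP//B3LYP-D3(BJ)/def2-SVP in the gas phase, in electronic energy, above the complex of the two partners.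

The path runs in one stage. We return to C5-C6 and C2-C4: at 76% of the stretch of the path in which the bonds change, the electronic energy at B3LYP-D3(BJ)/def2-SVP in the gas phase is 29.0 kcal/mol below the complex of the two partners, with C5-C6 at 1.81 Å (bond order 0.82), C2-C4 at 1.93 Å (0.78). The point at 76% of that stretch is not the path's end: its energy stands 47.5 kcal/mol above the minimum at the product end of the path. The step as a whole carries a reaction energy of -76.5 kcal/mol at B3LYP-D3(BJ)/def2-SVP in the gas phase, in electronic energy, between the minima at the two ends of the path.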